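`CC(C)[C:4](C)=[C:2]=O.[CH2:9]=[O:3]>>CC(C)[C@@:4]1(C)[C:2](=O)[O:3][CH2:9]1`

`C[C:4](Cl)=[C:2]=O.[CH2:9]=[O:3]>>C[C@@:4]1(Cl)[C:2](=O)[O:3][CH2:9]1`

As drawn, from left to right, either reaction is a [2+2] cycloaddition of a ketene with a carbonyl compound to a beta-lactone.

Both the isopropyl member and the chloro member start from the same carbonyl compound, formaldehyde, with carbon C9 double-bonded to oxygen O3. Each also starts from a ketene whose carbon C2 carries an oxygen and is double-bonded to C4, with a methyl group on C4 in each case. Two bonds form: C4-C9 and C2-O3. C4-C2 drops to a single bond, and C9-O3 drops to a single bond, while the oxygen on C2 stays as a carbonyl oxygen. The one group that is changed is the second substituent on C4: the isopropyl member carries an isopropyl group there, the chloro member a chloro group. That group sits directly on C4, an atom that gains a bond. Each product is a beta-lactone, a four-membered ring of C4, C2, O3 and C9, with the methyl group and the changed group on C4.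

Both kinds of energy rest on the geometries computed at B3LYP-D3(BJ)/def2-SVP, and the harmonic frequencies are computed there too; gaps of 1.0 kcal/mol or less are left uncalled; the two barriers have one kind of zero: the separated molecules; the numbers compared are barriers at B3LYP-D3(BJ)/def2-SVP in the gas phase; the free energies are for 298.15 K, each molecule taken as an ideal gas at 1 atm; the free energy, unlike the electronic energy, counts that two separate molecules give up free motion to reach one saddle point.

The isopropyl member comes to a barrier of 20.8 kcal/mol in electronic energy, the chloro member to one of 16.7 kcal/mol; the gap is 4.1 kcal/mol, and the lower barrier is the chloro member's.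

The isopropyl member's barrier stands at 35.0 kcal/mol and the chloro member's at 30.3 kcal/mol in free energy: the two lie 4.7 kcal/mol apart, and the chloro member has the lower barrier.

Going from electronic energy to free energy, the barrier of the isopropyl member moves by +14.2 kcal/mol, that of the chloro member by +13.6 kcal/mol; the gap, the chloro member's barrier less the isopropyl member's, goes from -4.1 kcal/mol to -4.7 kcal/mol: a move of 0.6 kcal/mol.

With 461 pairs of 357 reactions of this class counted, by size, the median move is 14.1 kcal/mol for a barrier and 0.3 kcal/mol for a gap, and eight gaps of ten move by 0.8 kcal/mol or less; counted over the 338 pairs whose gap is called in electronic energy: the same order in free energy in 325, the other order in none, too close to call in 13; this pair is one of those counted.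

When a further pair of the class is taken up, carry the gap over from electronic energy to free energy unchanged and allow 0.8 kcal/mol, which covers eight cases of ten; a barrier by itself moves by 14.1 kcal/mol in the median, at least twice as far as a gap (0.3 kcal/mol); the 0.8 kcal/mol comes from the spread of the gaps' moves and holds nothing of the error of the harmonic treatment.

This pair's gap moves by 0.6 kcal/mol, within the 0.8 kcal/mol that eight of ten keep; the chloro member has the lower barrier in electronic energy and in free energy alike: the order holds.

How often such an estimate holds was counted on some computed cases of the class; for further cases it may hold less often.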